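`CC[C:1](=[CH2:3])[CH:6]=[O:8].C1C[CH:7]=[CH:2]O1>>CC[C:1]1=[CH:6][O:8][C@@H:7]2CCO[C@@H:2]2[CH2:3]1`

`Br[C:1](=[CH2:3])[CH:6]=[O:8].C1C[CH:7]=[CH:2]O1>>Br[C:1]1=[CH:6][O:8][C@H:7]2CCO[C@H:2]2[CH2:3]1`

The two reactions shown share their class: either one, taken from left to right as drawn, is a hetero-Diels-Alder reaction of a heterodiene with an alkene.

The single change between the two structures stands on C1: the ethyl member carries an ethyl group there, the bromo member a bromine atom. On the left-hand side of each reaction stand two molecules. One is an aldehyde, with C6 as its carbonyl carbon and O8 as its oxygen; C1 is attached to C6 and joined by a double bond to the methylene end C3. The other is a five-membered cyclic ether whose ring double bond is C2-C7, with C2 attached to the ring oxygen. On the right-hand side stands one molecule: a six-membered ring of C1, C6, O8, C7, C2 and C3, fused at C2-C7 to the five-membered ether ring. Two bonds are new on the right-hand side, C3-C2 and O8-C7. The double bonds C3-C1, C6-O8 and C2-C7 are gone: each drops to a single bond, and C1-C6 rises to a double bond. The ethyl group or the bromine atom sits on C1 on both sides, an atom whose bonds change, and C1 is next to C3, one end of the new bond C3-C2.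

What is compared throughout is the electronic reaction energy in the gas phase; lower means further towards the negative; at 1.0 kcal/mol or less apart, two reaction energies are too close to call; a reaction energy is, for both members, the difference between the separate, relaxed molecules of the two sides, left-hand side subtracted from right-hand side; at neither level is a structure relaxed again: reactants and products stand as optimised at B3LYP-D3(BJ)/def2-SVP.

At B3LYP-D3(BJ)/def2-SVP the reaction energy of the ethyl member is -28.9 kcal/mol and that of the bromo member -32.1 kcal/mol: the bromo member is lower in reaction energy by 3.2 kcal/mol.

Taken at ωB97M-V/def2-TZVP, the reaction energy is -28.5 kcal/mol in the ethyl member's case and -31.8 kcal/mol in the bromo member's; the two differ by 3.3 kcal/mol, with the bromo member the lower.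

The difference, the bromo member's reaction energy less the ethyl member's, is itself a reaction energy: that of a formal exchange, the bromo member's reaction run forwards and the ethyl member's run backwards.

From B3LYP-D3(BJ)/def2-SVP to ωB97M-V/def2-TZVP, +0.4 kcal/mol is the shift of the ethyl member's reaction energy and +0.3 kcal/mol that of the bromo member's; the difference between the two changes by 0.1 kcal/mol, from -3.2 kcal/mol to -3.3 kcal/mol.

For 112 pairs from 141 reactions of the class, one reaction energy shifts by 0.7 kcal/mol and a pair's difference by 0.2 kcal/mol (median sizes); in eight pairs out of ten the difference changes by 0.6 kcal/mol at most; for the 76 pairs that can be ranked at B3LYP-D3(BJ)/def2-SVP, the ranking at ωB97M-V/def2-TZVP is the same in 74, reversed in none and too close to call in 2; this pair is part of that count.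

Given a further pair from this class, take the difference at ωB97M-V/def2-TZVP to be its value at B3LYP-D3(BJ)/def2-SVP: within 0.6 kcal/mol of that value eight times out of ten; the lower member stays the lower in 74 of 76 pairs that can be ranked; for a single reaction energy the median shift is 0.7 kcal/mol, two times the difference's 0.2 kcal/mol or more; the 0.6 kcal/mol reflects how the differences scatter, not how accurate either level is.

The rule, applied to this pair, misses by 0.1 kcal/mol, within the 0.6 kcal/mol allowed; and the bromo member keeps the lower reaction energy from B3LYP-D3(BJ)/def2-SVP to ωB97M-V/def2-TZVP.

How often such an estimate holds was counted on some computed cases of the class; for further cases it may hold less often.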